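`O=[C:7]1[CH2:1][CH:2]=[CH:6][CH2:8][O:3]1`

Look at the drawing and start with the groups. The reactant is a six-membered ring of five carbons and one oxygen. C7 is the carbonyl carbon of a cyclic ester: it carries the exocyclic oxygen, and it is joined to the ring oxygen O3 and to the methylene carbon C1. O3 has a second neighbour, the methylene carbon C8. Between those two methylene groups stands the ring's one double bond, C2-C6. So each methylene carbon sits next to an alkene carbon on one side and next to the ester group on the other. What does the reaction do to this ring? Here it is as drawn: `O=[C:7]1[CH2:1][CH:2]=[CH:6][CH2:8][O:3]1>>O=[C:7]=[O:3].[CH2:1]=[CH:2][CH:6]=[CH2:8]`.

Count what leaves. C7 goes off with both of its oxygens, and those three atoms are carbon dioxide. The four remaining carbons, C1, C2, C6 and C8, stay in one chain and make up butadiene. Does any hydrogen change place? No: C1 and C8 are methylene carbons on both sides of the arrow, and C2 and C6 keep one hydrogen each. Neither side carries a formal charge. Which bonds have to go? Two: C1-C7 breaks, and C8-O3 breaks. Nothing new forms between atoms that were apart, and every other change is a change of order. O3-C7 rises to a double bond. C1-C2 rises to a double bond, C6-C8 rises to a double bond, and C2-C6 drops to a single bond. Go round the ring and you find that each of its six bonds changes.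

No structure was relaxed in a solvent: each number there rests on single points at the gas-phase geometries and is set against the gas phase; energies are electronic, at B3LYP-D3(BJ)/def2-SVP, the barrier counted from the minimum at the reactant end of the path; 0.5 kcal/mol or less counts as about the same. For this loss of carbon dioxide, the calculation finds a barrier of 40.3 kcal/mol in the gas phase. With the conductor-like model, acetonitrile lowers the barrier by 2.2 kcal/mol; toluene lowers it by 1.1 kcal/mol. With SMD, acetonitrile lowers the barrier by 1.7 kcal/mol; toluene lowers it by 0.6 kcal/mol. The conductor-like model and SMD lie within 0.5 kcal/mol of each other in the barrier, for each solvent. By charge is meant the IAO charge. The labelled atoms are, as drawn, the ring atoms C1, C2, C6, C7, C8 and O3: at them C1-C7 and C8-O3 break, C1-C2, C6-C8 and O3-C7 each rise to a double bond, and C2-C6 drops to a single bond. The labelled atoms bear about as much charge, whatever its sign, at the transition state as at the reactant end of the path. Take 100 steps computed alike whose labelled atoms bear about as much charge, signs aside, at the transition state: acetonitrile in the conductor-like model lowers the barrier in 51 of them, leaves it about the same in 33 and raises it in 16; this step is among the 51 with the lower barrier; in SMD acetonitrile lowers this step's barrier.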